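Notes for later: one azide, two alkynes, one group swapped. Drawn for the methylthio member, the reaction is `Fc1cccc([N:1]=[N+:7]=[N-:4])c1.CS[C:9]#[C:6]C>>CS[c:9]1[n:1](-c2cccc(F)c2)[n:7][n:4][c:6]1C`. The trifluoromethyl member is `Fc1cccc([N:1]=[N+:7]=[N-:4])c1.C[C:6]#[C:9]C(F)(F)F>>C[c:6]1[n:4][n:7][n:1](-c2cccc(F)c2)[c:9]1C(F)(F)F`. The azide `[N-:4]=[N+:7]=[N:1]c1cccc(F)c1` is common to both, with its fluorophenyl ring on N1, and N4 is the terminal nitrogen at the other end of the chain. On the alkyne side, C6 carries a methyl group in both members. The one change is the group on C9: methylthio in one alkyne, trifluoromethyl in the other. Two bonds form, N1-C9 and N4-C6. The product has a five-membered ring of three nitrogens and two carbons. The changed group therefore sits directly on an atom that gains a bond, and nothing else differs between the two reactions.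

Open questions: what does the swap do to the barrier? Do the two new bonds come along evenly in each member? What sits on the two alkyne carbons at the transition state?

Energy conventions for these notes: here the level is ωB97M-V/def2-TZVP//B3LYP-D3(BJ)/def2-SVP in the gas phase, energies are told in electronic energy and a barrier is measured from the separated molecules, save where something else is named. In the calculation, from the trifluoromethyl member to the methylthio member the barrier in electronic energy above the separated molecules at ωB97M-V/def2-TZVP//B3LYP-D3(BJ)/def2-SVP in the gas phase goes up by 1.9 kcal/mol, from 18.8 kcal/mol to 20.7 kcal/mol.

Now each transition state. By bond order is meant the Wiberg bond order in the IAO basis, by charge the IAO charge, at B3LYP-D3(BJ)/def2-SVP. On position along the path, the transition state is early in both members. How far has N1-C9, the new bond on the changed atom, come compared with N4-C6? At the transition state of the trifluoromethyl member, N4-C6 and N1-C9 are about equally far along, and N4-C6 and N1-C9 are about equally far along at the transition state of the methylthio member. The two members are about the same in the mean share of their change in bond order that the two forming bonds have made, the charge on N1 and the charge on N4, all at the transition state. How evenly do the bonds change? The synchronicity at the transition state of the methylthio member, 0.89, is smaller than that at the transition state of the trifluoromethyl member, 0.96.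

Next, where the step ends: the reaction energy in electronic energy between the separate, relaxed molecules of the two sides at ωB97M-V/def2-TZVP//B3LYP-D3(BJ)/def2-SVP in the gas phase for the trifluoromethyl member, -69.9 kcal/mol, and that for the methylthio member, -69.7 kcal/mol, are about the same. A second look at the barriers, with the geometry's own method: the barrier in electronic energy above the separated molecules at B3LYP-D3(BJ)/def2-SVP in the gas phase for the trifluoromethyl member, 12.5 kcal/mol, is lower than that for the methylthio member, 14.4 kcal/mol.

Back to the transition states and the changed atom, where the charge on C9 at the transition state of the methylthio member, -0.20 e, is more negative than that at the transition state of the trifluoromethyl member, -0.11 e. Across the triple bond, on the carbon that keeps its methyl group, the charge on C6 at the transition state of the trifluoromethyl member, 0.02 e, is more positive than that at the transition state of the methylthio member, -0.05 e. Does the charge on C6 go along with the barrier here?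

In this pair the lower barrier in electronic energy above the separated molecules at ωB97M-V/def2-TZVP//B3LYP-D3(BJ)/def2-SVP in the gas phase goes with the more positive charge on C6 at the transition state.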